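Given the diene `C[C:2](=[CH2:5])/[CH:4]=[CH:3]/C` and the alkyne `C[C:9]#[C:6]C#N`, which bonds does each of the two possible ring closures make, and how do the two transition states differ?

Both paths start from these same two molecules, and they differ in how the ends are paired. In the diene, C5 is the methylene end, bound to C2, which carries a methyl group. C2 is bound to C4, and C4 is double-bonded to C3, the other end, which carries a methyl group of its own. In the alkyne, C9 carries a methyl group, C6 carries the cyano group, and the triple bond joins the two. Each path joins one diene end to each alkyne carbon, and the open matter is which alkyne carbon the methylene end meets.

Path 1 pairs C5 with C9 and C3 with C6: `C[C:2](=[CH2:5])/[CH:4]=[CH:3]/C.C[C:9]#[C:6]C#N>>C[C:2]1=[CH:4][C@@H:3](C)[C:6](C#N)=[C:9](C)[CH2:5]1`. C5-C9 and C3-C6 are its two new bonds, and its product is `C[C:2]1=[CH:4][C@@H:3](C)[C:6](C#N)=[C:9](C)[CH2:5]1`, with the cyano group on the ring carbon bound to C3. Path 2 swaps the partners: `C[C:2](=[CH2:5])/[CH:4]=[CH:3]/C.C[C:9]#[C:6]C#N>>C[C:2]1=[CH:4][C@@H:3](C)[C:9](C)=[C:6](C#N)[CH2:5]1`. C5-C6 and C3-C9 are its two new bonds, and its product is `C[C:2]1=[CH:4][C@@H:3](C)[C:9](C)=[C:6](C#N)[CH2:5]1`, with the cyano group on the ring carbon bound to C5.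

The other changes read the same in both drawings. C2-C4 rises to a double bond, C5-C2 drops to a single bond, and C4-C3 drops to a single bond, while the triple bond between C6 and C9 becomes a double bond. On each path the reacting atoms of the transition state form a ring of six atoms.

Three questions are open. How far has each new bond come at each transition state? How high is each barrier? In what do the two transition states differ?

By bond order is meant the Wiberg bond order in the IAO basis, by charge the IAO charge, at B3LYP-D3(BJ)/def2-SVP.

On the new bonds of path 1, C5-C9 has covered 43% of the way to its product bond order at the transition state of path 1, while C3-C6 has covered 17% of the way to its product bond order. Path 2 has the other pairing: C5-C6 has covered 28% of the way to its product bond order at the transition state of path 2, while C3-C9 has covered 29% of the way to its product bond order.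

Now the heights of the two barriers. Unless something else is named, an energy here is an electronic energy at ωB97M-V/def2-TZVP on geometries from B3LYP-D3(BJ)/def2-SVP in the gas phase and a barrier is counted from the separated molecules. Setting the two transition states side by side, from path 2 to path 1 the barrier in electronic energy above the separated molecules at ωB97M-V/def2-TZVP//B3LYP-D3(BJ)/def2-SVP in the gas phase goes down by 1.7 kcal/mol, from 24.0 kcal/mol to 22.3 kcal/mol. Path 1 is favoured over path 2, of the paths computed.

Do the two products differ in reaction energy? For the two ends of each path, the reaction energy in electronic energy between the separate, relaxed molecules of the two sides at ωB97M-V/def2-TZVP//B3LYP-D3(BJ)/def2-SVP in the gas phase on path 2, -62.9 kcal/mol, and that on path 1, -63.9 kcal/mol, are about the same.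

What of the charges on the diene ends? Starting with the methylene end, the charge on C5 at the transition state of path 2, -0.25 e, and that at the transition state of path 1, -0.27 e, are about the same. At the other diene end, the charge on C3 at the transition state of path 2, -0.09 e, is more negative than that at the transition state of path 1, -0.06 e.

Which new bond has come further on each path? For the first pairing, C5-C9 is further along than C3-C6 at the transition state of path 1. For the second pairing, C3-C9 and C5-C6 are about equally far along at the transition state of path 2.

Where along the reaction do the two transition states stand? The transition state is early in both paths.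

How far does the gap hang on the level of theory? The barrier in electronic energy above the separated molecules at B3LYP-D3(BJ)/def2-SVP in the gas phase on path 1, 14.4 kcal/mol, is lower than that on path 2, 18.8 kcal/mol.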